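A: How high is the barrier when this ring loses sulfur dioxide, and what do I carry over to a further step of the same kind?

B: Start with the drawing: `CCC(=O)[C:2]1=[CH:5][CH2:8][S:1](=O)(=O)[CH2:6][CH:3]=[C:10]1C>>CCC(=O)/[C:2]([CH:5]=[CH2:8])=[C:10](\C)[CH:3]=[CH2:6].O=[S:1]=O`. The sulfur S1 carries two oxo oxygens and is bonded to two methylene carbons, C8 and C6, in a seven-membered ring. Next to C8 stands C5, which bears one hydrogen and is doubly bonded to C2, the carbon with the propanoyl group. Next to C6 stands C3, which bears one hydrogen and is doubly bonded to C10, the carbon with the methyl group. A single bond joins C2 to C10.

The step drawn here, read from left to right, is a cheletropic loss of sulfur dioxide from a 2,7-dihydrothiepine 1,1-dioxide to a hexa-1,3,5-triene whose middle double bond is cis along the chain. In the triene that forms, the chain runs cis through the middle double bond, so the two other groups on that bond, one of them a methyl group, stand cis to each other; whether the bond is labelled E or Z depends only on the priority ranks of its groups.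

Two bonds break, C8-S1 and C6-S1, and S1 leaves with its two oxygens as `O=S=O`. The ring is open in `[CH2:6]=[CH:3]/[C:10](C)=[C:2](\[CH:5]=[CH2:8])C(=O)CC`. C8-C5 and C3-C6 each rise to a double bond, with C8 and C6 as methylene ends of the chain. C2-C10 rises to a double bond as well, the middle one of the triene. C5-C2 and C10-C3 each drop to a single bond.

Both barriers count from the reactant at its lowest located minimum, at B3LYP-D3(BJ)/def2-SVP in the gas phase, with geometries and harmonic frequencies of that level; in this class one molecule passes through the saddle point. A barrier with zero-point energy is the electronic barrier plus the change in the energy that vibrations retain at absolute zero. -2.6 kcal/mol: that is the correction of this step, whose barrier is 24.3 kcal/mol in electronic energy and 21.7 kcal/mol with zero-point energy. Among 109 steps of this class the correction runs from -3.0 kcal/mol to -2.5 kcal/mol in four cases of five, with -2.7 kcal/mol as its median; the step told here lies inside that range. On a further step of the class take 2.7 kcal/mol off the electronic barrier and keep a margin of 0.3 kcal/mol: that held in at least four of five counted steps. What the median correction gives here, 21.6 kcal/mol, misses the computed 21.7 kcal/mol by 0.1 kcal/mol: inside the margin. This step's electronic barrier is better taken from ωB97M-V/def2-TZVP, which on the same geometries gives 41.4 kcal/mol.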